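On seeing the structures, the forecaster thought of a hydrogen molecule being split across two oppositely charged ends of one small molecule. To fix the names, partner A is `[NH2+]=[CH:2][NH:1][O-:9]`, which bears N1, C2 and O9, and partner B is `[H][H]`, which bears Ha and Hb. As drawn, partner A carries a formal positive charge on the terminal nitrogen doubly bonded to C2 and a formal negative charge on O9, and N1 links C2 to O9. In the step C2-Ha forms, O9-Hb forms and Ha-Hb breaks, and the reacting atoms C2, N1, O9, Hb and Ha close a ring of five atoms at the transition state.

The forecaster reasoned that Ha would travel as a hydride toward C2 and that Hb would travel as a proton toward O9. It reasoned that the collapse of separated charges into a neutral product should supply a strong driving force, which would keep the stretching of the hydrogen molecule moderate. Against this, the forecaster argued that the two nitrogen lone pairs next to C2 would blunt the electrophilic character of that carbon. The forecaster held that the hydrogen molecule would have to be polarized before the carbon could accept its hydride. The oxide end was thought to be a strong base, so the forecaster expected the transfer of the proton to be the easy part. The forecaster judged the five-membered arrangement to be tight but workable. Weighing these points, the forecaster expected a transition state in the middle of the path, with Ha-Hb stretched and Hb already close to O9.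

The geometry comes before any energy. For the saddle point the calculation gives 1.69 Å for C2-Ha and 1.34 Å for O9-Hb and 0.99 Å for Ha-Hb at the transition state. These lengths have reference points at the ends of the path: the calculation gives Ha-Hb at 0.77 Å at the reactant end of the path, and on the other side O9-Hb at 0.98 Å at the product end of the path and C2-Ha at 1.12 Å. The motion across the saddle point belongs to a single imaginary frequency of 1314i cm-1.

How far has each bond changed there? A convention is needed for that question: by bond order is meant the Wiberg bond order in the IAO basis, by charge the IAO charge, at B3LYP-D3(BJ)/def2-SVP. In these terms, Ha-Hb has covered 48% of the way to its product bond order at the transition state, and O9-Hb has covered 46% of the way to its product bond order. For the bond to carbon, C2-Ha has covered 37% of the way to its product bond order. The calculation also finds that the path runs in one stage, with a synchronicity of 0.92 at the transition state.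

The polarization of the hydrogen molecule can be read from the charges, for which the calculation gives -0.12 e on Ha at the transition state and 0.12 e on Hb. For the fragments it gives a net charge of 0.00 e on partner A at the transition state.

The energies need their own convention: barriers are counted from the complex of the two partners; unless something else is named they are given in electronic energy, in the gas phase, at ωB97M-V/def2-TZVP//B3LYP-D3(BJ)/def2-SVP. The calculation gives a barrier of 32.3 kcal/mol in electronic energy above the complex of the two partners at ωB97M-V/def2-TZVP//B3LYP-D3(BJ)/def2-SVP in the gas phase. Across the whole step it gives a reaction energy of -23.4 kcal/mol in electronic energy between the minima at the two ends of the path at ωB97M-V/def2-TZVP//B3LYP-D3(BJ)/def2-SVP in the gas phase.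

The verdicts can now be taken item by item. On the breaking bond, the blind forecast of 0.98 Å for Ha-Hb at the transition state came out 0.01 Å too short, which counts as a hit. On the bond to oxygen, the forecast of 1.27 Å for O9-Hb came out 0.07 Å too short, which counts as a hit. On the place of the saddle point along the path, the blind forecast that the transition state would be central holds: the transition state is central. On the height of the climb, the blind forecast of 24.0 kcal/mol for the barrier in electronic energy above the complex of the two partners at ωB97M-V/def2-TZVP//B3LYP-D3(BJ)/def2-SVP in the gas phase came out 8.3 kcal/mol too low.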